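Look at the drawn reactant and you find two cyano groups and a pyridine ring on the carbons that react: `N#C[C:8]1=[C:11](C#N)[C@@:5]2(c3ccncc3)[CH:2]=[CH:10][C@@H:4]1[CH2:1][CH2:3]2>>N#C[c:8]1[c:11](C#N)[c:5](-c2ccncc2)[cH:2][cH:10][cH:4]1.[CH2:1]=[CH2:3]`. As drawn, from left to right, this step is a retro-Diels-Alder loss of an alkene from a bicyclooctadiene to an arene.

What exactly are you looking at on the left? The frame has eight carbons: two bridgehead carbons, C5 and C4, joined by three bridges. One bridge is C11 and C8, linked by a double bond, and each of these two carbons bears a cyano group. The second bridge is C2 and C10, also linked by a double bond, and each of these bears one hydrogen. The third bridge is C3 and C1, two methylene groups linked by a single bond. At the bridgeheads, C5 bears the pyridine ring, attached through the ring carbon opposite the nitrogen, and C4 bears one hydrogen.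

Which bonds break? Two of them: C5-C3 and C4-C1. Each joins a bridgehead to a methylene carbon of the saturated bridge. What becomes of that bridge? C1-C3 rises to a double bond, and the two methylene carbons leave as ethene, which bears no substituent.

Which bonds form? As drawn, none between atoms that were unconnected; the remaining changes are changes of order. C5-C11, C5-C2, C8-C4 and C4-C10 gain double-bond character. C11-C8 and C10-C2, drawn double on the left, become bonds of the new arene.

What is new in the other product? It has a benzene ring of six carbons, with the cyano groups on the neighbouring carbons C8 and C11, the pyridine ring on C5, and one hydrogen on each of C2, C10 and C4.

B3LYP-D3(BJ)/def2-SVP for energies, geometries and harmonic frequencies alike, an ideal gas at 298.15 K and 1 atm; in this class one molecule passes through the saddle point, and barriers count from the reactant at its lowest located minimum. The Gibbs free energy of activation is the electronic barrier plus the changes in zero-point energy and thermal enthalpy, plus the entropy term, which is minus the temperature times the change in entropy. This reaction's barrier: 28.4 kcal/mol in electronic energy, 25.5 kcal/mol in free energy; the correction is -2.9 kcal/mol. By itself the entropy term is -0.6 kcal/mol: on one molecule's way to the saddle point, translation and nearly all rotation stay as they were. 113 reactions counted for the class: a median correction of -3.0 kcal/mol, four in five between -3.4 kcal/mol and -2.7 kcal/mol; here it lies inside that range. Among these reactions a correction of -3.0 kcal/mol brought the electronic barrier to the one in free energy, within a margin of 0.4 kcal/mol, in at least four cases in five. What the median correction gives here, 25.4 kcal/mol, misses the computed 25.5 kcal/mol by 0.1 kcal/mol: inside the margin.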